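`C[C:1]1=[CH:8][C@H:4](Cl)[O:5]1`

C4, a stereocentre as drawn, carries a chlorine atom and C1 carries a methyl group in the step `C[C:1]1=[CH:8][C@H:4](Cl)[O:5]1>>C[C:1](/[CH:8]=[CH:4]/Cl)=[O:5]`. The step drawn here, read from left to right, is a four-electron ring opening of a 2H-oxete. The reactant, `C[C:1]1=[CH:8][C@H:4](Cl)[O:5]1`, is a four-membered ring of one oxygen and three carbons, with a double bond between C1 and C8 and with O5 bonded to both C1 and C4. The product, `C[C:1](=[O:5])/[CH:8]=[CH:4]/Cl`, is an open-chain ketone whose carbonyl carbon C1 bears a chlorinated alkene chain. The O5-C4 bond breaks, and this is what opens the ring. Every pair of atoms bonded in the product is already bonded in the reactant. O5-C1 rises to a double bond, the carbonyl group of the product. C8-C4 rises to a double bond. C1-C8 drops to a single bond. The stereocentre at C4 is gone on the product side, where the chlorine atom on C4 and the carbonyl carbon C1 on C8 are drawn trans across the C8-C4 double bond. Both reaction energies are taken between the reactant and the product, each at its lowest located minimum, the reactant side's energy being taken off the product side's; in this class one molecule becomes another; everything here is at B3LYP-D3(BJ)/def2-SVP in the gas phase, the geometries and harmonic frequencies too; free energies are for ideal gases at 298.15 K, each species at 1 atm. This step has an electronic reaction energy of -27.9 kcal/mol; in free energy it stands at -29.2 kcal/mol: a correction of -1.3 kcal/mol. -1.2 kcal/mol is the entropy term by itself: with the count of molecules unchanged, translation carries over and rotation nearly so; the remaining -0.1 kcal/mol of the correction comes from zero-point energy and thermal enthalpy. Over 14,077 computed steps of every class in which one molecule becomes another (up to 26 non-hydrogen atoms), the correction has a median of 0.0 kcal/mol, and four in five lie between -1.7 kcal/mol and +2.8 kcal/mol; for a step whose class is not counted, that gives: the electronic reaction energy as it stands, margin 2.8 kcal/mol. The 319 steps counted for this class have their median correction at -1.3 kcal/mol, and four in five of the corrections lie between -2.0 kcal/mol and -0.7 kcal/mol; this step's own correction lies inside that range. The class's rule gives a further step's reaction energy in free energy as its electronic reaction energy less 1.3 kcal/mol, give or take 0.7 kcal/mol, as far as that range reaches from the median; such a margin covers the correction alone and says nothing of how accurate either reaction energy is. This step by the coarser rule: -27.9 kcal/mol unchanged, against -29.2 kcal/mol from the calculation, a gap of 1.3 kcal/mol, inside that rule's margin of 2.8 kcal/mol. The class's rule on this step: -27.9 kcal/mol less 1.3 kcal/mol gives -29.2 kcal/mol, which is the computed value to the tenth; of the two the class's rule lands nearer.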